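`N#C[C:10]1=[C:11](C#N)[C@@:9]2(c3cccnc3)[CH:3]=[CH:1][C@@H:2]1[CH2:7][CH2:5]2`

Groups first, straight off the drawing. C9 carries the pyridyl ring and sits next to C11, which carries a cyano group. C10 carries the second cyano group, and C2 carries one hydrogen. C5 and C7 are the two methylene carbons of the saturated bridge between C9 and C2, with C5 on C9 and C7 on C2. C3 and C1 are the drawn double bond.

The step as drawn: `N#C[C:10]1=[C:11](C#N)[C@@:9]2(c3cccnc3)[CH:3]=[CH:1][C@@H:2]1[CH2:7][CH2:5]2>>N#C[c:10]1[c:11](C#N)[c:9](-c2cccnc2)[cH:3][cH:1][cH:2]1.[CH2:7]=[CH2:5]`.

The step drawn here, read from left to right, is a retro-Diels-Alder loss of an alkene from a bicyclooctadiene to an arene.

C9-C5 and C2-C7 break, and C7-C5 rises to a double bond in the ethylene that leaves. The ring left behind carries both cyano groups and the pyridyl ring.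

The forecaster reasoned that the electrons would move in a single cyclic array, so it expected one transition state and no intermediate. The two breaking bonds were not expected to behave alike. Loosening C9-C5 should put character on C9 that could spread onto the pyridyl ring and, the forecaster mistakenly thought, through C11 and C10 onto both cyano groups; it can reach the one on C10, but not the one on C11. The forecaster judged that C2 would be less able to carry such character. So C9-C5 should stretch first, with C2-C7 lagging. The transition state should come at intermediate stretching of the two bonds, neither very early nor product-like. The forecaster argued that two strong sigma bonds must weaken before the new ring pays anything back. It expected the cyano groups and the aryl group to lower that cost.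

Now the path. Energies are given in electronic energy at B3LYP-D3(BJ)/def2-SVP in the gas phase, unless something else is named, and a barrier is counted from the minimum at the reactant end of the path. For the bonds, the bond orders are of Wiberg's kind, in the IAO basis and the charges are IAO charges.

How many stages does the path run in? The blind forecast that the path would run in one stage holds: the path has a single stage.

Where along the stretch does the transition state sit? The transition state comes at 45% of the stretch of the path in which the bonds change. The blind forecast that the transition state would be central holds: judged by how far the bond changes have come, the transition state is central.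

How high is it? The step faces a 27.8 kcal/mol barrier in electronic energy above the minimum at the reactant end of the path at B3LYP-D3(BJ)/def2-SVP in the gas phase. Beside it stands a 34.6 kcal/mol barrier in electronic energy above the minimum at the reactant end of the path at ωB97M-V/def2-TZVP//B3LYP-D3(BJ)/def2-SVP in the gas phase. On the height, the blind forecast of 37.0 kcal/mol for the barrier in electronic energy above the minimum at the reactant end of the path at B3LYP-D3(BJ)/def2-SVP in the gas phase was 9.2 kcal/mol too high.

Which of C9-C5 and C2-C7 moves first? The blind forecast that C9-C5 would change before C2-C7 along the path has the numbers leaning for it: they put C9-C5 ahead, though not by enough on every measure for a firm call.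

Take C9-C5 and C2-C7 again: at 50% of the stretch of the path in which the bonds change the electronic energy at B3LYP-D3(BJ)/def2-SVP in the gas phase is 27.4 kcal/mol above the minimum at the reactant end of the path, with C9-C5 at 2.22 Å (bond order 0.37), C2-C7 at 2.07 Å (0.44). Then the same two bonds: at 98% of that stretch the energy is 8.0 kcal/mol, with C9-C5 at 2.64 Å (bond order 0.05), C2-C7 at 2.60 Å (0.06).

At 98% of that stretch the path is not yet at its end: the energy there lies 13.7 kcal/mol above the minimum at the product end of the path. The step has a reaction energy in electronic energy between the minima at the two ends of the path at B3LYP-D3(BJ)/def2-SVP in the gas phase that comes to -5.7 kcal/mol.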